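How far along its path does the saddle point of this step lie, and where does that place the step among others of its class, inside the class and beside other classes?

At the reactant end of the path, before any bond has started to change, both molecules are still intact, and the step as drawn reads `C[C:8](=[O:3])[C:10](C1CCC1)=[C:6]=[O:9].C[C:5]#[CH:4]>>C[c:8]1[o:3][c:5](C)[cH:4][c:6](=[O:9])[c:10]1C1CCC1`. The step drawn here, read from left to right, is a [4+2] cycloaddition of an alpha-oxoketene with an alkyne to a 4H-pyran-4-one.

The molecule on the left, `C[C:8](=[O:3])[C:10](=[C:6]=[O:9])C1CCC1`, is the alpha-oxoketene. Its ketene unit runs from C10 through C6 to O9, with C10 doubly bound to C6 and C6 doubly bound to O9. C10 carries two groups: a cyclobutyl group and an acetyl group. The carbonyl of that acetyl group is C8 with O3, and C8 also bears a methyl group. The atoms O3, C8, C10 and C6 thus make a chain of four, and O3 and C6 are its two ends. The other molecule, `[CH:4]#[C:5]C`, is the alkyne. Its triple bond joins C5 and C4; C5 bears a methyl group and C4 bears a hydrogen.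

Two bonds form in this step, and none breaks. O3-C5 forms between the acetyl oxygen and the alkyne carbon with the methyl group. C6-C4 forms between the central ketene carbon and the alkyne carbon with the hydrogen. Inside the chain of four, the drawn bonds are rearranged: C8-C10 rises to a double bond, while O3-C8 drops to a single bond and C10-C6 drops to a single bond. In the alkyne, C5-C4 goes from a triple bond to a double bond. O9 stays on C6 as the carbonyl oxygen of the product, `Cc1cc(=O)c(C2CCC2)c(C)o1`.

The drawn ring of the product has six members, five carbons and one oxygen. Read round from the oxygen, its atoms are O3, C5, C4, C6, C10 and C8. Methyl groups stand on C5 and C8, the two carbons on either side of O3. The cyclobutyl group stands on C10, between C8 and C6. C4 is the one reacting atom that carries a hydrogen.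

How far a bond has come means the share that it has made of its change in Wiberg bond order between the path's two ends; energies are electronic, at B3LYP-D3(BJ)/def2-SVP, in the gas phase, counted from the complex of the two partners. 20.4 kcal/mol is the barrier, -59.5 kcal/mol the reaction energy. At the saddle point O3-C5 measures 2.34 Å (bond order 0.11) and C6-C4 measures 1.99 Å (bond order 0.39). 23%: so far, on the mean, the two forming bonds have come at the saddle point; over 244 steps of the class, computed alike, the median is 24%, and the middle eight tenths run from 15% to 27%: this step lies inside that span. Cut in two at their median reaction energy, -58.4 kcal/mol, these steps part so: the more downhill half has its saddle points at a median of 23%, the other half at 25%: in this class the bonds have come less far at the saddle points of the more downhill steps; this step is of the more downhill half. Beside two other classes computed alike, from the most downhill on, each with its median reaction energy and the median of how far the bonds have come at its saddle points: this step's class, 244 steps: -58.4 kcal/mol, 24%; a hetero-Diels-Alder reaction of a diene with a heterodienophile, 617 steps: -15.4 kcal/mol, 43%; an ester pyrolysis (syn elimination of an acid from a carboxylic or carbonic ester), 208 steps: +8.8 kcal/mol, 53%. Over the steps of this step's class the bond in O3-C5's place is the further along at the saddle point in 0 of every 100, the one in C6-C4's place in 67; in 33 the two are level or no call can be made; in this step C6-C4 is the further along. Eight of ten or more of the steps of this step's class keep within 9 points of its median; allow for as much on a next step of the class; less far the more downhill that next step is.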